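The forecaster thought at once of a four-centre shift, a kind of step that it judged to be poorly stabilised. What the drawing shows is simple enough. The starting material is `[H]/N=[C:1](C)\[C:5](O)=[C:2](\N)[O:4]C`. The methoxy oxygen O4 sits on C2, the imine carbon C1 hangs on C5, and C2 and C5 share a double bond. To reach `[H]/N=[C:1](/C)[O:4]C` and `N[C:2]#[C:5]O`, C1-O4 forms, C5-C1 breaks and C2-O4 breaks. The reacting atoms C1, C5, C2 and O4 make a ring of four atoms at the transition state.

The forecaster reasoned that such a shift lacks the help that a six-electron rearrangement enjoys. It thought that the alkyne product would be a poor trade for the conjugated starting material. The forecaster argued that the amino group on C2 could push the methoxy group off, and it reasoned that the imine carbon could take up the incoming oxygen. In the forecaster's view these aids would take only a small amount off the climb. The barrier was therefore expected to lie above that of ordinary sigmatropic shifts. The forecaster reasoned further that a costly step should have a transition state that looks like the products. It expected C5-C1 to be stretched a long way toward cleavage, and it expected C2-O4 to be stretched as well.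

Now to the optimised saddle point, which carries a single imaginary frequency of 438i cm-1. The carbon-carbon bond comes up at once: the starting geometry has C5-C1 measuring 1.47 Å at the reactant end of the path, and the saddle point has C5-C1 measuring 1.54 Å at the transition state. The forecast of 2.15 Å for C5-C1 was 0.61 Å too long. The departing methoxy group is the next thing to look at. The geometry begins with C2-O4 measuring 1.36 Å at the reactant end of the path and reaches C2-O4 measuring 2.16 Å at the transition state. On this distance, the forecast of 1.95 Å for C2-O4 was 0.21 Å too short. The new link to oxygen appears as C1-O4 measuring 1.63 Å, on its way to C1-O4 measuring 1.34 Å at the product end of the path.

How far has each bond come? A word on terms: by bond order is meant the Wiberg bond order in the IAO basis, by charge the IAO charge, at B3LYP-D3(BJ)/def2-SVP. For the methoxy group leaving C2, C2-O4 has covered 78% of the way to its product bond order at the transition state. For its arrival at the imine carbon, C1-O4 has covered 56% of the way to its product bond order, while C5-C1 has covered 20% of the way to its product bond order. The motion across the top tells the same kind of thing about the atoms that move: C2-O4 makes up 58% of the stretching of the three forming and breaking bonds in the imaginary mode, and C5-C1 makes up 4% of the stretching of the three forming and breaking bonds in the imaginary mode. Over the whole set, the three forming and breaking bonds have made 51% of their change in bond order on average at the transition state. Regarding the look of the saddle point, the blind forecast that the transition state would be late does not hold: the transition state is central.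

That leaves the height of the climb. For the energies, energies are given in electronic energy at ωB97M-V/def2-TZVP//B3LYP-D3(BJ)/def2-SVP in the gas phase, unless something else is named, and a barrier is counted from the minimum at the reactant end of the path. The products lie at a 35.0 kcal/mol reaction energy in electronic energy between the minima at the two ends of the path at ωB97M-V/def2-TZVP//B3LYP-D3(BJ)/def2-SVP in the gas phase. A check with another functional yields a barrier in electronic energy above the minimum at the reactant end of the path at M06-2X/def2-TZVP//B3LYP-D3(BJ)/def2-SVP in the gas phase that comes to 84.2 kcal/mol. The calculation finds a barrier in electronic energy above the minimum at the reactant end of the path at ωB97M-V/def2-TZVP//B3LYP-D3(BJ)/def2-SVP in the gas phase that comes to 79.8 kcal/mol. The blind forecast of 62.0 kcal/mol for the barrier in electronic energy above the minimum at the reactant end of the path at ωB97M-V/def2-TZVP//B3LYP-D3(BJ)/def2-SVP in the gas phase was 17.8 kcal/mol too low.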